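What the forecaster could see was the drawn reaction, `C[C-:4](C)[NH+:5]=[CH2:6].C[CH2:8]O>>C[C:4](C)([NH:5][CH3:6])[CH:8](C)O`, with the list of bonds that change. What it could not see was any number from the calculation. The drawing itself says a good deal. Partner A is `[CH2:6]=[NH+:5][C-:4](C)C`, which bears C4, N5 and C6, and partner B is `C[CH2:8]O`, which bears H8 and C8.

In partner A, C4 carries two methyl groups and a formal negative charge. C4 is joined to N5, which carries a formal positive charge and a double bond to C6. In partner B, C8 carries a methyl group, a hydroxyl group, H8 and one further hydrogen. The bonds to be made are C4-C8 and C6-H8, and the bond to be broken is C8-H8. H8 travels from C8 to C6, where C6-N5 drops to a single bond and C6 becomes a methyl group on N5. C4 ends up carrying two methyl groups, N5 and C8. The reacting atoms C4, N5, C6, H8 and C8 form a ring of five atoms.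

The forecaster pictured H8 going over to C6 as a hydride. It reasoned that C4 would take up C8 in the same motion. It argued that the oxygen lone pair on C8 would make the hydrogen move the easy part. Joining two substituted carbons should be the harder task. The forecaster expected C4-C8 to be still long at the saddle point and H8 to stand between C8 and C6. It reasoned that the ring of five atoms would make the approach of C4 to C8 awkward. The forecaster thought that this awkward approach would be what the barrier had to pay for. It also reasoned that a step running strongly downhill would keep the saddle from coming late. The forecaster concluded that the transition state would be central.

Now the calculation, and energies come first. For all that comes next, barriers are counted from the complex of the two partners; unless something else is named they are given in electronic energy, in the gas phase, at ωB97M-V/def2-TZVP//B3LYP-D3(BJ)/def2-SVP. How much does the whole step release? Between its two ends the calculation finds a -47.3 kcal/mol reaction energy in electronic energy between the minima at the two ends of the path at ωB97M-V/def2-TZVP//B3LYP-D3(BJ)/def2-SVP in the gas phase. And how high is the pass on the way there? Keeping the structures of the saddle point and of the minima on both sides as B3LYP-D3(BJ)/def2-SVP gave them, the barrier in electronic energy above the complex of the two partners in the gas phase is 36.6 kcal/mol at B3LYP-D3(BJ)/def2-SVP, 40.5 kcal/mol at M06-2X/def2-TZVP and 39.5 kcal/mol at ωB97M-V/def2-TZVP. The blind forecast of 29.0 kcal/mol for the barrier in electronic energy above the complex of the two partners at ωB97M-V/def2-TZVP//B3LYP-D3(BJ)/def2-SVP in the gas phase lies 10.5 kcal/mol under the calculated value.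

What does it cost to bend each partner into shape? The electronic distortion energy of partner B at B3LYP-D3(BJ)/def2-SVP in the gas phase, 40.1 kcal/mol, is larger than that of partner A, 21.9 kcal/mol. Against that stands an electronic interaction energy of -33.4 kcal/mol between the two distorted partners at the transition state at B3LYP-D3(BJ)/def2-SVP in the gas phase. Of the two ways the frontier orbitals of the partners can pair up, the gap from the HOMO of partner A to the LUMO of partner B at B3LYP-D3(BJ)/def2-SVP, 5.3 eV, is smaller than the gap from the HOMO of partner B to the LUMO of partner A at B3LYP-D3(BJ)/def2-SVP, 7.7 eV.

The geometry is the next thing to look at, starting with the carbon-carbon contact. The optimised structure has C4-C8 measuring 2.80 Å at the transition state, on the way to C4-C8 measuring 1.57 Å at the product end of the path. For that distance, the blind forecast of 2.32 Å for C4-C8 at the transition state is 0.48 Å shorter than the calculated value.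

The travelling hydrogen comes next. On the side where it arrives, the computed geometry has C6-H8 measuring 1.29 Å, heading for C6-H8 measuring 1.11 Å at the product end of the path. The blind forecast of 1.40 Å for C6-H8 at the transition state is 0.11 Å longer than the calculated value. On the side it leaves, the path starts from C8-H8 measuring 1.11 Å at the reactant end of the path and comes to C8-H8 measuring 1.55 Å at the transition state.

Distances tell only part of the story of the bonds, so the electrons get their turn. For this, by bond order is meant the Wiberg bond order in the IAO basis, by charge the IAO charge, at B3LYP-D3(BJ)/def2-SVP. The three bonds that are made or broken stand at a bond order of 0.30 for C4-C8 at the transition state, a bond order of 0.60 for C6-H8 and a bond order of 0.35 for C8-H8. Inside partner A, the two bonds around N5 show a bond order of 1.32 for C4-N5 and a bond order of 1.10 for C6-N5.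

Progress can be read the same way. C4-C8 has covered 32% of the way to its product bond order. Beside it, C6-H8 has covered 63% of the way to its product bond order, and C8-H8 has covered 63% of the way to its product bond order. C6-H8 is further along than C4-C8 at the transition state, and C8-H8 is further along than C4-C8 at the transition state. Along the path the bonds change in one stage, and along the path C6-H8 and C8-H8 change together. The three forming and breaking bonds have made 53% of their change in bond order on average at the transition state, and the computed structure has a synchronicity of 0.80 at the transition state. On the overall look of the step, the blind forecast that the transition state would be central holds: the saddle point is central.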